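Take the drawing as it stands: `Cc1ccc2c(c1)N(CC(=O)OC(C)(C)C)C(=O)[C@H:5](NC(=O)Nc1cccc(Cl)c1)C[C@@H]2c1ccccc1.O=C1c2ccccc2C(=O)[N:1]1[O:6]>>Cc1ccc2c(c1)N(CC(=O)OC(C)(C)C)C(=O)[C:5](NC(=O)Nc1cccc(Cl)c1)C[C@@H]2c1ccccc1.O=C1c2ccccc2C(=O)[N:1]1[OH:6]`. What sits on C5 in the substrate? You find H5, the nitrogen of a urea group, the carbonyl carbon of the ring amide and a ring methylene carbon. The urea carries a chlorophenyl ring on its other nitrogen, and the amide nitrogen carries a side chain with a tert-butyl ester. And on the other partner? In the phthalimide oxyl, O6 is bonded to N1, and N1 stands between two carbonyl groups. O6 is drawn with an unpaired electron.

Now compare the right-hand side: the former H5 sits on O6, and C5 is the carbon with the unpaired electron. So you can name the bonds: C5-H5 breaks and H5-O6 forms. In kind, the step is a hydrogen atom transfer to the phthalimide N-oxyl radical.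

What do you ask next? How far is H5 from C5 and from O6 in the transition structure? What about N1-O6, drawn single on both sides? And what is the barrier, and where does the step finish?

Take the hydrogen. You meet C5-H5 measuring 1.10 Å in the path's first minimum. Next comes lengths of 1.34 Å for H5-O6 and 1.26 Å for C5-H5 at the transition state, and then H5-O6 measuring 0.97 Å in the path's last minimum. Now N1-O6: the computation gives N1-O6 measuring 1.25 Å at the path's start, N1-O6 measuring 1.31 Å in the transition structure and N1-O6 measuring 1.36 Å at the product end of the path.

For the energies, barriers count from the two partners' complex, in gas-phase electronic energy. Both energies and geometries are those of a neural network potential named OrbMol v2. The potential approximates ωB97M-V with def2-TZVPD. A small network taught on like steps at the potential's target DFT level adjusted the electronic energies and left the geometries unchanged. How high, then? The climb comes out as a barrier of 16.2 kcal/mol. Where does the step finish? The step has an energy change of -9.2 kcal/mol from the first minimum to the last, with the products together as one complex. Just one starting arrangement and conformer of the partners was followed. Zero-point energy is not part of the electronic energies, and a hydrogen moves in this step. Not drawn is a hydrogen bond at all three points, from a hydrogen on nitrogen that stays on its atom to a carbonyl oxygen (two bonds from N1). Not drawn is a hydrogen bond at the end, from the former H5 to a nitrogen (one bond from C5).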